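Two bonds have to be made in `O=[N+]([O-])c1cccc(/[CH:9]=[S+:5]/[O-:7])c1.FC(F)(F)[C:6]#[CH:4]>>O=[N+]([O-])c1cccc([C@H:9]2[S:5][O:7][C:6](C(F)(F)F)=[CH:4]2)c1`: C9-C4 and O7-C6. None is drawn as broken.

The step drawn here, read from left to right, is a 1,3-dipolar cycloaddition of a sulfine (a thiocarbonyl oxide) to an alkyne.

On the left, `O=[N+]([O-])c1cccc(/[CH:9]=[S+:5]/[O-:7])c1` has C9 joined to the benzene ring that bears the nitro group, and C9 is double-bonded to S5. S5 carries a formal positive charge and O7 a formal negative one. Its partner `FC(F)(F)[C:6]#[CH:4]` holds the triple bond C6-C4. C6 carries the trifluoromethyl group and C4 carries a hydrogen. The three atoms C9, S5 and O7 form a chain in the sulfine, and the two atoms C6 and C4 come from the alkyne. C9 has to meet C4, and O7 has to meet C6.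

The drawn product holds a five-membered ring. Its atoms run C9, S5, O7, C6, C4 and back to C9. In that ring C9-S5 drops to a single bond, and C4-C6 is drawn as a double bond. S5 and O7 stay joined, and the drawing puts no formal charge on either. The benzene ring stays on C9 and the trifluoromethyl group on C6.

Two conventions come into play along the path. Here energies are given in electronic energy at B3LYP-D3(BJ)/def2-SVP in the gas phase, unless something else is named, and a barrier is counted from the complex of the two partners. Also, the bond orders are of Wiberg's kind, in the IAO basis and the charges are IAO charges. The path runs in one stage.

Where does the transition state lie? The calculation finds that the transition state comes at 39% of the stretch of the path in which the bonds change. Look at the pairs C9-C4 and O7-C6 there: on the computed path, at 39% of the stretch of the path in which the bonds change the electronic energy at B3LYP-D3(BJ)/def2-SVP in the gas phase is 13.0 kcal/mol above the complex of the two partners, with C9-C4 at 2.24 Å (bond order 0.32), O7-C6 at 2.11 Å (0.29).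

How far have the two forming bonds come at the transition state? The two forming bonds have made 29% of their change in bond order at the transition state, on average: by that measure (under 40% early, over 60% late) it is early; where it lies on the way, in per cent of the stretch, is another measure.

How high is the climb to that saddle point? The calculation gives a barrier of 13.0 kcal/mol in electronic energy above the complex of the two partners at B3LYP-D3(BJ)/def2-SVP in the gas phase. Beside it stands a barrier of 19.8 kcal/mol in electronic energy above the complex of the two partners at ωB97M-V/def2-TZVP//B3LYP-D3(BJ)/def2-SVP in the gas phase.

The four atoms to watch stay C9, C4, O7 and C6. Where do C9-C4 and O7-C6 stand near the close of the stretch in which the bonds change? In the calculation, at 97% of the stretch of the path in which the bonds change the electronic energy at B3LYP-D3(BJ)/def2-SVP in the gas phase is 40.6 kcal/mol below the complex of the two partners, with C9-C4 at 1.63 Å (bond order 0.96), O7-C6 at 1.42 Å (1.01).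

The point at 97% of that stretch is not the path's end: its energy stands 21.3 kcal/mol above the minimum at the product end of the path. For the whole step the calculation has a reaction energy of -61.9 kcal/mol in electronic energy between the minima at the two ends of the path at B3LYP-D3(BJ)/def2-SVP in the gas phase. A basis as small as def2-SVP describes oxidised sulfur poorly. B3LYP-D3(BJ)/def2-SVP puts this step's reaction energy too low: on the same geometries ωB97M-V/def2-TZVP gives -54.1 kcal/mol.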